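Let us put the step on the board: `c1cc(oc1/C=C1/S/C(N(CCOC)C1=O)=N/[c:1]1[cH:2][c:4](ccc1)Br)-c1ccc(Cl)c(c1)C(=O)OC.[CH3:6]>>C1=C[C:1]([C@H:2]([CH3:6])[C:4](=C1)Br)/N=C1/S/C(=C/c2ccc(-c3cc(c(cc3)Cl)C(=O)OC)o2)C(=O)N1CCOC`.

The forecaster thought at once that the new carbon-carbon bond should more than repay the aromatic ring given up. It reasoned that the addition should release energy overall. The drawing shows an addition of a small carbon radical to a ring carbon of a six-membered aromatic ring. Let us read the drawing together. C2 is the ring carbon between C1, which bears the imino nitrogen, and C4, which bears bromine. C2-C6 forms, and both C1-C2 and C4-C2 drop to single bonds.

The forecaster reasoned that the unpaired electron should spread over the two flanking carbons and the carbon para to C2. That would put both substituents on positions that carry the radical. The forecaster judged the imino group especially helpful, since its carbon-nitrogen double bond could carry the delocalization onto the five-membered ring. Bromine should add slight stabilization through its lone pairs and polarizability. Both effects should bring the barrier below the one for plain benzene. The forecaster thought the two substituents beside C2 should work against the attack. An approach from above the ring plane should limit that penalty. The near-neutral polarity of the methyl radical should leave the electron-poor character of the ring with little say. Dispersion attraction to so large a substrate should ease the transition state slightly. The forecaster concluded that an exothermic addition should have an early transition state, with a long C2-C6 bond there.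

Now we turn to the calculation. A neural network potential named OrbMol v2 provided both energies and geometries. Gas-phase electronic energy is meant, measured from the isolated molecules.

How high is the step? We arrive at a barrier that comes to 7.1 kcal/mol. The blind guess of 6.5 kcal/mol for the barrier was 0.6 kcal/mol too low. For the step as a whole we write down a reaction energy of -19.7 kcal/mol between the separate, relaxed molecules of both sides. The path began from a single starting conformer.

Next we take the two ring bonds at C2, and the computation yields C1-C2 at 1.39 Å at the reactant end beside C4-C2 of length 1.38 Å at the path's start. On the board we add C1-C2 measuring 1.42 Å at the saddle and C4-C2 measuring 1.41 Å at the saddle. Then come C1-C2 measuring 1.51 Å at the end of the path and C4-C2 measuring 1.50 Å in the path's last minimum.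

That leaves the new bond to the methyl carbon, where we note a C2-C6 length of 1.55 Å in the path's last minimum. Here we also set down C2-C6 measuring 2.20 Å at the transition state. The guess of 2.30 Å for C2-C6 was 0.10 Å too long. The potential aims to copy ωB97M-V/def2-TZVPD. One shift fitted to DFT on steps of this kind raised the energy of the separated reactants by four tenths of a kcal/mol.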